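`CO[C:8]([CH:2]=[CH2:5])=[CH2:6].COC(=O)[CH:7]=[CH2:1]>>COC(=O)[C@@H:7]1[CH2:6][C:8](OC)=[CH:2][CH2:5][CH2:1]1`

`C[C:8]([CH:2]=[CH2:5])=[CH2:6].COC(=O)[CH:7]=[CH2:1]>>COC(=O)[C@H:7]1[CH2:6][C:8](C)=[CH:2][CH2:5][CH2:1]1`

As drawn, from left to right, either reaction is a Diels-Alder reaction.

One change separates the two reactions: the group on C8 is methoxy in the methoxy member and methyl in the methyl member. Everything else is identical, except that the products are drawn with opposite configurations at C7; that choice is arbitrary, as each reaction gives both enantiomers. Each diene is a four-carbon chain, C5, C2, C8, C6, drawn with double bonds at C5-C2 and C8-C6 and a single bond at C2-C8. The methoxy member's group is attached to C8 through oxygen, the methyl member's through carbon. The partner in both reactions is methyl acrylate: a double bond between C1 and C7, with the ester group on C7.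

In both reactions, two bonds form: C5-C1 and C6-C7. No atom pair comes apart. C5-C2 drops to a single bond, C8-C6 drops to a single bond, C1-C7 drops to a single bond, and C2-C8 rises to a double bond.

Position of the changed group: C8 is an inner carbon of the diene. It takes on no new bond of its own, but it is directly bonded to C6, which does.

Each product is a cyclohexene: a six-membered carbon ring of C1, C5, C2, C8, C6 and C7, with its one double bond at C2-C8. The changed group stays on C8 and the ester group on C7, with C6 the ring carbon between them.

Either member's barrier starts from the separated molecules; no lower barrier is named where the two lie within 1.0 kcal/mol; both levels use one set of geometries, optimised at B3LYP-D3(BJ)/def2-SVP; the numbers compared are electronic energies in the gas phase. The members are compared by their exo transition states, and the endo ones are left out.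

At B3LYP-D3(BJ)/def2-SVP one finds a barrier of 12.9 kcal/mol for the methoxy member and of 11.6 kcal/mol for the methyl member: the two lie 1.3 kcal/mol apart, and the methyl member has the lower barrier.

At ωB97M-V/def2-TZVP, the methoxy member has a barrier of 19.9 kcal/mol and the methyl member one of 18.4 kcal/mol, a gap of 1.5 kcal/mol with the methyl member as the lower.

With the change of level the methoxy member's barrier moves by +7.0 kcal/mol and the methyl member's by +6.8 kcal/mol; taken as the methyl member's barrier less the methoxy member's, the gap is -1.3 kcal/mol at B3LYP-D3(BJ)/def2-SVP and -1.5 kcal/mol at ωB97M-V/def2-TZVP, a move of 0.2 kcal/mol.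

Across 3,504 counted pairs of 3,747 reactions in this class, the same change of level moves a barrier by 6.8 kcal/mol in the median and a pair's gap by 0.4 kcal/mol, sizes without sign; eight of ten gaps move by 0.8 kcal/mol or less; of the 2,050 pairs whose gap is called at B3LYP-D3(BJ)/def2-SVP, the order at ωB97M-V/def2-TZVP is the same in 1,708, the reverse in 3 and too close to call in 339; the count takes in this pair too.

When a further pair of the class is taken up, the gap at B3LYP-D3(BJ)/def2-SVP carries over to ωB97M-V/def2-TZVP as it is, within 0.8 kcal/mol in eight cases of ten; against a gap's 0.4 kcal/mol, a barrier's own median move is 6.8 kcal/mol: twice as much or more; how true either level is lies outside these numbers.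

Worked on this pair: a move of 0.2 kcal/mol, within the allowance of 0.8 kcal/mol; the methyl member has the lower barrier at B3LYP-D3(BJ)/def2-SVP and at ωB97M-V/def2-TZVP alike: the order holds.

How often such an estimate holds was counted on some computed cases of the class; for further cases it may hold less often.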